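At the reactant end of the path, before any bond has started to change, two intact molecules stand at the start: the ketene `C=C=O` and the alkyne `C#CCOC`. The reaction, with its reacting atoms labelled, is `O=[C:1]=[CH2:3].COC[C:4]#[CH:8]>>COC[C:4]1=[CH:8][CH2:3][C:1]1=O`. The step drawn here, read from left to right, is a [2+2] cycloaddition of a ketene with an alkyne to a cyclobutenone.

In the ketene, C1 carries the oxygen and is joined by a double bond to C3. C1 bears no hydrogen, and C3 is a methylene end with two hydrogens. In the alkyne, C4 and C8 share a triple bond. C8 is the terminal carbon and bears one hydrogen. C4 bears the methoxymethyl group, in which a methylene carbon attached to C4 leads to an ether oxygen and then to a methyl group. Apart from hydrogen and the ketene oxygen, this group is the one substituent on the four reacting carbons.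

Two bonds form. C3-C8 joins the methylene end of the ketene to the terminal carbon of the alkyne. C1-C4 joins the ketene carbon that carries the oxygen to the alkyne carbon that carries the methoxymethyl group. C3-C1 drops to a single bond. C4-C8 is drawn as a triple bond in the alkyne and as a double bond in the product. Nothing leaves either molecule, and every atom of both reactants ends up in the product.

The product is `COC[C:4]1=[CH:8][CH2:3][C:1]1=O`, with a four-membered ring of C1, C3, C8 and C4. In this ring C1 is a ketone carbon, doubly bonded to its oxygen and flanked by C3 and C4. C3 remains a methylene carbon with two hydrogens, now lying between C1 and C8. C8 retains its hydrogen and is joined by the ring double bond to C4. C4 carries the methoxymethyl group and stands next to the ketone carbon. The substituted end of the ring double bond is thus attached to the ketone carbon, and the end that bears hydrogen is attached to the methylene carbon.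

Energies are electronic, at B3LYP-D3(BJ)/def2-SVP in the gas phase, counted from the complex of the two partners; how far a bond has come means the share made of its change in Wiberg bond order between the path's two ends. The step has a barrier of 27.1 kcal/mol and a reaction energy of -38.2 kcal/mol. At the saddle point C3-C8 measures 2.50 Å (bond order 0.30) and C1-C4 measures 1.70 Å (bond order 0.62). There the two forming bonds have come 45% of their way on the mean; in its class, 39 steps computed alike, the median is 42% and eight of ten lie between 29% and 46%: this step lies at the upper edge of that span, within a point of its end. These steps split at their median reaction energy, -40.0 kcal/mol: the more downhill half has its saddle points at a median of 36%, the other half at 45%: in this class the bonds have come less far at the saddle points of the more downhill steps; this step is of the less downhill half. From class to class: of the 154 classes computed alike, the third whose median reaction energies are the most downhill (-108.0 kcal/mol to -35.0 kcal/mol) has its classes' saddle points at a median of 26%, the middle third 39%, the third at the uphill end (-10.0 kcal/mol to +38.3 kcal/mol) 51%; this step's class, at -40.0 kcal/mol, is of the first third; for related steps textbooks know this direction, the more downhill the earlier the saddle point, as the Hammond postulate. In 0 of every 100 steps of this step's class the bond that stands in C3-C8's place is further along at the saddle point than the one in C1-C4's, in 97 the other way round; in 3 the two are level or no call can be made; in this step C1-C4 is the further along. In this step's class the bonds have come within 13 points of the class's median in eight of ten or more of the steps: so much to allow for on a next step of the class; less far the more downhill that next step is.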